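On seeing `C(c1ccccc1)O[c:7]1cc2c([cH:8][cH:6]1)C(/C(O2)=C/c1ccc(cc1)C(O)=O)=O.[CH3:1]>>O1C2C(C(/C1=C/c1ccc(cc1)C(=O)O)=O)=[CH:8][C@@H:6]([CH3:1])[C:7](C=2)OCc1ccccc1`, the thought goes at once to C6, the ring carbon where the new bond C6-C1 forms. In kind, the step is an addition of a small carbon radical to a carbon of a six-membered aromatic ring. In the substrate a six-membered aromatic ring is fused to a five-membered ring that holds a ring oxygen and a ketone. C7 bears the benzyloxy group, C6 and C8 each bear a hydrogen, and the two ring neighbours of C6 are C7 and C8. A carbon joined by a double bond to the five-membered ring carries a phenyl ring bearing a carboxylic acid group.

The forecaster reasoned that the new bond would saturate C6 and cost the ring its aromatic character. It thought that this loss would be the main source of the barrier. The forecaster pictured spin landing on C7 and on the oxygen-bearing fusion carbon. It reasoned that two oxygen lone pairs would stabilise the developing radical. It judged that the ketone would make the ring somewhat electron-poor, and that this would suit the faintly nucleophilic methyl radical. The forecaster expected a barrier a little below that for benzene. The forecaster reasoned that a moderately exothermic step would have an early transition state. It expected the forming C6-C1 bond to be long, with C6 only slightly pyramidalised.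

The question of height comes next. The measure is gas-phase electronic energy, from the isolated molecules. The neural network potential OrbMol v2 produced structures and energies. For this addition the calculation returns a barrier that comes to 8.9 kcal/mol. The blind guess of 8.0 kcal/mol for the barrier came out 0.9 kcal/mol too low. The two sides of the step stand apart by a reaction energy of -16.9 kcal/mol between the isolated, relaxed molecules of both sides. The path began from a single starting conformer.

The geometry of the ring comes into view with the two bonds that meet at C6. Three pictures describe the ring bond on the benzyloxy side: C7-C6 measuring 1.41 Å at the reactant end of the path, C7-C6 measuring 1.43 Å at the transition state and C7-C6 measuring 1.51 Å at the product end of the path. For the ring bond on the other side of C6, the three pictures give a C6-C8 separation of 1.37 Å at the path's reactant end, C6-C8 measuring 1.40 Å at the saddle and C6-C8 measuring 1.50 Å at the path's product end.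

That leaves the new bond. The product structure has C6-C1 measuring 1.54 Å at the path's product end. The forming bond stands with C6-C1 of length 2.17 Å at the saddle. The forecast of 2.31 Å for C6-C1 was 0.14 Å too long. The potential aims to copy ωB97M-V in def2-TZVPD. The energy of the separated reactants was raised by four tenths of a kcal/mol, a shift fitted to DFT on like steps.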